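`c1csc([C:5]#[N+:4][O-:8])c1.CC(=O)[C:7](C)=[CH2:1]`

We start at the board with the ring of five atoms in which the bonds change, C1, C7, C5, N4 and O8, and with the step as drawn: `c1csc([C:5]#[N+:4][O-:8])c1.CC(=O)[C:7](C)=[CH2:1]>>CC(=O)[C@:7]1(C)[C:5](c2cccs2)=[N:4][O:8][CH2:1]1`. Partner A is `[O-:8][N+:4]#[C:5]c1cccs1`, which bears N4, C5 and O8, and partner B is `[CH2:1]=[C:7](C)C(C)=O`, which bears C1 and C7. The step drawn here, read from left to right, is a 1,3-dipolar cycloaddition of a nitrile oxide to an alkene.

Let us read the drawing slowly. Two bonds form, C5-C7 and O8-C1, while C7-C1 drops to a single bond and C5-N4 drops from a triple to a double bond. On the left, C5 carries a thiophene ring and is joined to N4, which in turn is joined to O8. On the right, C1 is a methylene end, while C7 carries a methyl group and an acetyl group. In the product, C7 is a ring carbon that keeps both of those groups and gains C5 as a neighbour. That leaves us with some open questions. How long are the two new bonds at the transition state? How far has each come? Do they change in one go, or does one wait for the other?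

Let us look at the optimised saddle point, which has C5-C7 at 2.26 Å and O8-C1 at 2.12 Å at the transition state. At the other end of the path we find C5-C7 measuring 1.53 Å at the product end of the path and O8-C1 measuring 1.44 Å. Before we speak of progress, a word on our terms: charges are IAO charges and bond orders are Wiberg bond orders in the IAO basis, at B3LYP-D3(BJ)/def2-SVP. The two new bonds stand at C5-C7 with a bond order of 0.26 at the transition state and O8-C1 with a bond order of 0.31, and the other three bonds of the ring stand at C5-N4 with a bond order of 2.02, C7-C1 with a bond order of 1.51 and O8-N4 with a bond order of 1.38. Now for the progress of the new pair: C5-C7 has made 27% of its change in bond order, and O8-C1 has made 33% of its change in bond order. The two forming bonds have made 30% of their change in bond order on average, and this is an early transition state. As for our last question, along the path O8-C1 and C5-C7 change together, and the path has a single stage.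

Now we can turn to energies, and from here on, unless something else is named, barriers are counted from the complex of the two partners and given in free energy (low modes after Grimme, 1 atm), in the gas phase, at ωB97M-V/def2-TZVP//B3LYP-D3(BJ)/def2-SVP. How high is the climb? The calculation gives a 19.5 kcal/mol barrier in free energy (low modes after Grimme, 1 atm) above the complex of the two partners at ωB97M-V/def2-TZVP//B3LYP-D3(BJ)/def2-SVP in the gas phase.

What does it cost, in electronic energy, to bend each partner into shape? The electronic distortion energy of partner A at B3LYP-D3(BJ)/def2-SVP in the gas phase, 21.0 kcal/mol, is larger than that of partner B, 5.7 kcal/mol. Bringing in the attraction between the bent partners, the 21.0 kcal/mol of electronic energy to distort partner A, the 5.7 kcal/mol of electronic energy to distort partner B and the electronic interaction energy of -20.5 kcal/mol between them add up to the barrier of 6.2 kcal/mol in electronic energy above the separated molecules at B3LYP-D3(BJ)/def2-SVP in the gas phase.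

And where does the step end? Beyond the saddle point we arrive at a reaction energy that comes to -34.7 kcal/mol in free energy (low modes after Grimme, 1 atm) between the minima at the two ends of the path at ωB97M-V/def2-TZVP//B3LYP-D3(BJ)/def2-SVP in the gas phase.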